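Before any number, what is actually there? The reaction as drawn is `COC[N:3]=[N+:9]=[N-:2].N#Cc1cccc([C:4]#[CH:6])c1>>COC[n:3]1[n:9][n:2][cH:6][c:4]1-c1cccc(C#N)c1`. On the azide, N3 carries a methoxymethyl group, and the central N9 links it to the terminal N2. On the alkyne, C4 carries the benzene ring, which has a cyano group meta to the alkyne, and C6 carries a hydrogen. In the product, N3 and C4 are bonded, so the methoxymethyl group and the aryl ring stand on neighbouring ring atoms. Two bonds form, N3-C4 and N2-C6. As drawn, from left to right, this step is a 1,3-dipolar cycloaddition of an azide to an alkyne.

The drawing says which atoms meet and nothing about energy. What has to be known next? How high does the saddle point between these two molecules stand? Is that height one number or several? With the structures held fixed, how far does the figure move when the method for the energy changes?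

A barrier means nothing until its terms are stated. In what follows, energies are given in electronic energy at ωB97M-V/def2-TZVP//B3LYP-D3(BJ)/def2-SVP in the gas phase and a barrier is counted from the separated molecules, unless something else is named. The saddle point of this step comes out with a 17.7 kcal/mol barrier at ωB97M-V/def2-TZVP//B3LYP-D3(BJ)/def2-SVP in the gas phase, in electronic energy, above the separated molecules.

Does that figure belong to the saddle point alone? A sceptic asks to see the same structures under other methods. Keeping the structures of the saddle point and of the minima on both sides as B3LYP-D3(BJ)/def2-SVP gave them, the barrier in electronic energy above the separated molecules in the gas phase is 11.9 kcal/mol at B3LYP-D3(BJ)/def2-SVP, 19.4 kcal/mol at B3LYP/6-31G(d), 10.7 kcal/mol at B3LYP-D3(BJ)/6-31G(d), 11.5 kcal/mol at PBE0-D3(BJ)/def2-SVP and 17.7 kcal/mol at ωB97M-V/def2-TZVP. Each of these figures is a barrier of one and the same saddle point, and each has to be quoted with its method.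

How far does each stand from the method that produced the geometries? Begin with one change of method: in electronic energy in the gas phase, the change from B3LYP-D3(BJ)/def2-SVP to B3LYP/6-31G(d)//B3LYP-D3(BJ)/def2-SVP raises the barrier, counted from the separated molecules, by 7.5 kcal/mol. A second change puts the same question: in electronic energy in the gas phase, the change from B3LYP-D3(BJ)/def2-SVP to B3LYP-D3(BJ)/6-31G(d)//B3LYP-D3(BJ)/def2-SVP lowers the barrier, counted from the separated molecules, by 1.2 kcal/mol. A third remains to be checked, and in electronic energy in the gas phase, the change from B3LYP-D3(BJ)/def2-SVP to PBE0-D3(BJ)/def2-SVP//B3LYP-D3(BJ)/def2-SVP moves the barrier, counted from the separated molecules, by 0.4 kcal/mol: the two values count as about the same.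

All of this concerns the climb. Where does the step lead once both new bonds exist? At the far end of the path stands the product. The step shows a -64.1 kcal/mol reaction energy at B3LYP-D3(BJ)/def2-SVP in the gas phase, in electronic energy, between the minima at the two ends of the path. The path ends with a -66.3 kcal/mol reaction energy at ωB97M-V/def2-TZVP//B3LYP-D3(BJ)/def2-SVP in the gas phase, in electronic energy, between the minima at the two ends of the path.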